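`c1cc([C@@H:11]2[C@@H:5]3[CH:7]=[CH:6][C@@H:10]([CH:2]=[CH:4]3)[CH2:3]2)co1`

Two bonds have to break, C5-C11 and C10-C3, and no bond joins atoms that start apart, in the reaction `c1cc([C@@H:11]2[C@@H:5]3[CH:7]=[CH:6][C@@H:10]([CH:2]=[CH:4]3)[CH2:3]2)co1>>[cH:6]1[cH:7][cH:5][cH:4][cH:2][cH:10]1.c1cc([CH:11]=[CH2:3])co1`. As drawn, from left to right, this step is a retro-Diels-Alder loss of an alkene from a bicyclooctadiene to an arene. The reactant `c1cc([C@H:11]2[CH2:3][C@H:10]3[CH:6]=[CH:7][C@@H:5]2[CH:4]=[CH:2]3)co1` has a bicyclic carbon skeleton with a furan ring as its one substituent. Its bridgeheads are C5 and C10, each bearing one hydrogen, and three two-carbon bridges link them. The alkene C7-C6 spans them with C7 on C5 and C6 on C10, and the alkene C2-C4 spans them with C4 on C5 and C2 on C10. The saturated bridge has C11 on C5 and C3 on C10. C3 is a methylene group. C11 bears one hydrogen and the furan ring, attached through a ring carbon that is not bonded to the oxygen. The six-membered ring of C5, C7, C6, C10, C2 and C4 becomes the benzene `c1ccccc1`, with one hydrogen on each of these atoms. C3-C11 rises to a double bond in the vinylfuran `[CH2:3]=[CH:11]c1ccoc1`, where C3 is a methylene end and C11 keeps the furan ring and one hydrogen. On geometries from B3LYP-D3(BJ)/def2-SVP throughout: electronic energies in the gas phase, with barriers from the reactant at its lowest located minimum. At B3LYP/def2-SVP this step's barrier is 26.0 kcal/mol, at B3LYP-D3(BJ)/def2-SVP 25.0 kcal/mol: a move by -1.0 kcal/mol. Over 124 steps of the class, computed alike, that change has a median of -1.1 kcal/mol; its middle eight tenths run from -1.5 kcal/mol to -0.8 kcal/mol: this step lies inside that span. For a next step of this class computed alike, add the class's median to its barrier at B3LYP/def2-SVP and allow 0.4 kcal/mol either way for the barrier at B3LYP-D3(BJ)/def2-SVP: eight of ten or more of the counted steps lay inside. Left as it stands, this step's 26.0 kcal/mol at B3LYP/def2-SVP lies 1.0 kcal/mol from its barrier at B3LYP-D3(BJ)/def2-SVP; once the median is added the distance is 0.1 kcal/mol (the sum: 24.9 kcal/mol): within the allowance. The 124 steps counted include this step. This step's barrier is better taken from ωB97M-V/def2-TZVP, which on the same geometries gives 33.0 kcal/mol.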